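In `O=[C:4]=[C:2](Cl)Cl.FC(F)(F)[C:6]#[C:8]C1OCCO1>>O=[C:4]1[C:2](Cl)(Cl)[C:8](C2OCCO2)=[C:6]1C(F)(F)F` the bonds to be made are C2-C8 and C4-C6. No drawn bond breaks outright. C2-C4 drops to a single bond, and C6-C8, drawn triple on the left, is drawn double on the right. C2 carries the two chlorines and C4 the oxygen. C6 carries the trifluoromethyl group, and C8 carries the five-membered ring with its two oxygens. With C2-C8 and C4-C6 in place, the four carbons make a four-membered ring.

As drawn, from left to right, this step is a [2+2] cycloaddition of a ketene with an alkyne to a cyclobutenone.

Where does the geometry of this step come from? The saddle point and the minima on both sides were optimised at B3LYP-D3(BJ)/def2-SVP. Each other level named below is a single point on those geometries. That leaves three open questions. How high is the barrier? How much does the number differ from level to level? What energy does the whole step carry?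

Take the change of level first. What does M06-2X/6-311+G(d,p) do to the barrier? What follows is electronic energy at B3LYP-D3(BJ)/def2-SVP in the gas phase, with each barrier counted from the separated molecules, wherever nothing else is named. Now the answer for this level: going from B3LYP-D3(BJ)/def2-SVP to M06-2X/6-311+G(d,p)//B3LYP-D3(BJ)/def2-SVP, in electronic energy in the gas phase, raises the barrier, counted from the separated molecules, by 5.5 kcal/mol.

And what does PBE0-D3(BJ)/def2-TZVP, the remaining single-point level, do to it? Here, going from B3LYP-D3(BJ)/def2-SVP to PBE0-D3(BJ)/def2-TZVP//B3LYP-D3(BJ)/def2-SVP, in electronic energy in the gas phase, raises the barrier, counted from the separated molecules, by 2.2 kcal/mol.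

With both shifts settled, what are the barriers themselves, beginning from the geometry's own level and keeping the same order? For the closing of C2-C8 and C4-C6, with the saddle point and the minima on both sides kept as optimised at B3LYP-D3(BJ)/def2-SVP, the barrier in electronic energy above the separated molecules in the gas phase comes to 10.1 kcal/mol at B3LYP-D3(BJ)/def2-SVP, 15.6 kcal/mol at M06-2X/6-311+G(d,p) and 12.3 kcal/mol at PBE0-D3(BJ)/def2-TZVP.

One question remains, and it concerns the two ends of the path alone: what energy separates the ketene and the alkyne from the cyclobutenone `O=C1C(C(F)(F)F)=C(C2OCCO2)C1(Cl)Cl`? The calculation arrives at a -62.0 kcal/mol reaction energy at B3LYP-D3(BJ)/def2-SVP in the gas phase, in electronic energy, between the separate, relaxed molecules of the two sides.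

The next level in the order brings a -58.6 kcal/mol reaction energy at M06-2X/6-311+G(d,p)//B3LYP-D3(BJ)/def2-SVP in the gas phase, in electronic energy, between the separate, relaxed molecules of the two sides.

The last entry is a -61.6 kcal/mol reaction energy at PBE0-D3(BJ)/def2-TZVP//B3LYP-D3(BJ)/def2-SVP in the gas phase, in electronic energy, between the separate, relaxed molecules of the two sides.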